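On the board we have `NC(=O)[CH:2]=[CH2:4].Fc1c(F)c(F)c([C:7](=[O:9])[O:3][OH:5])c(F)c1F>>NC(=O)[C@H:2]1[CH2:4][O:5]1.Fc1c(F)c(F)c([C:7]([OH:9])=[O:3])c(F)c1F`. Let us read the groups off the drawing. C2 carries the amide group and C4 is a bare methylene end. On the other molecule, C7 is bonded to O9 and to O3, and the peroxide chain runs on from O3 to O5 and H5. We see C4-O5, C2-O5 and H5-O9 form, while O5-H5 and O5-O3 break. C2-C4 and C7-O9 each drop to a single bond and O3-C7 rises to a double bond.

The one change we make is the group on C7: pentafluorophenyl in the reaction on the board, 4-chlorophenyl in the other member, which uses `[O:9]=[C:7]([O:3][OH:5])c1ccc(Cl)cc1`. C7 gains and loses no bond as drawn, whereas O3 and O9, both bonded to C7, each do. O5, the oxygen in transit, sits one atom beyond O3.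

The forecaster reasoned that five ring fluorines should withdraw electrons more strongly than one para chlorine. It expected the peroxide oxygen to become a better acceptor of alkene electron density and the O5-O3 bond to weaken. From the structures, the pentafluorophenyl peracid should therefore have the lower barrier. The forecaster reasoned that the effect should pass through the carbonyl and arrive attenuated. It concluded that the gap between the two barriers should stay moderate.

For the energies, the level is ωB97M-V/def2-TZVP//B3LYP-D3(BJ)/def2-SVP in the gas phase and the energies are given in electronic energy, unless something else is named; a barrier is counted from the separated molecules. Concerning the order of the two barriers, the blind forecast that the pentafluorophenyl member would have the lower barrier holds: the barrier in electronic energy above the separated molecules at ωB97M-V/def2-TZVP//B3LYP-D3(BJ)/def2-SVP in the gas phase for the 4-chlorophenyl member, 24.8 kcal/mol, is higher than that for the pentafluorophenyl member, 23.0 kcal/mol. The blind forecast of 2.5 kcal/mol for the gap by which the pentafluorophenyl member would lie below the other, both barriers taken in electronic energy above the separated molecules at ωB97M-V/def2-TZVP//B3LYP-D3(BJ)/def2-SVP in the gas phase, came out 0.7 kcal/mol too large, which counts as a hit. In the calculation, the barrier in electronic energy above the separated molecules at ωB97M-V/def2-TZVP//B3LYP-D3(BJ)/def2-SVP in the gas phase of the pentafluorophenyl member lies 1.8 kcal/mol below that of the 4-chlorophenyl member.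

Now we look at the two saddle points. For the bonds, bond orders are Wiberg bond orders in the IAO basis, at B3LYP-D3(BJ)/def2-SVP. The transition state is early in both members.

O9 stands on C7, the atom that carries the changed group. We start at O9, the oxygen that takes up H5. H5-O9 at the transition state of the pentafluorophenyl member, 1.64 Å, is longer than that bond at the transition state of the 4-chlorophenyl member, 1.57 Å. H5-O9 and O5-H5 are about equally far along at the transition state of the pentafluorophenyl member, and H5-O9 and O5-H5 are about equally far along at the transition state of the 4-chlorophenyl member.

The peroxide link comes next. At the transition state of the pentafluorophenyl member, H5-O9 is less advanced than O5-O3, and O5-O3 is further along than H5-O9 at the transition state of the 4-chlorophenyl member.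

We cross over to the alkene carbons. C4-O5 at the transition state of the pentafluorophenyl member, 1.98 Å, is shorter than C2-O5, 2.20 Å, and C4-O5 at the transition state of the 4-chlorophenyl member, 1.96 Å, is shorter than C2-O5, 2.18 Å. Set side by side, the two members are about the same in the C4-O5 distance, the C2-O5 distance, the O5-H5 distance, the O5-O3 distance and the mean share of their change in bond order that the several forming and breaking bonds have made, all at the transition state.

How evenly do the bonds change? The calculation gives a synchronicity of 0.70 at the transition state of the pentafluorophenyl member against a synchronicity of 0.75 at the transition state of the 4-chlorophenyl member. At the product end, the reaction energy in electronic energy between the separate, relaxed molecules of the two sides at ωB97M-V/def2-TZVP//B3LYP-D3(BJ)/def2-SVP in the gas phase for the 4-chlorophenyl member, -51.0 kcal/mol, and that for the pentafluorophenyl member, -51.5 kcal/mol, are about the same.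

Does the H5-O9 distance at the transition state go along with the barrier here?

In this pair the lower barrier in electronic energy above the separated molecules at ωB97M-V/def2-TZVP//B3LYP-D3(BJ)/def2-SVP in the gas phase goes with the longer H5-O9 distance at the transition state.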